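Here is the reaction as drawn: `COC(OC)[C@@H:8]1[CH:5]=[CH:1][CH:2]=[CH:4]1>>COC(OC)[C:8]1=[CH:5][CH:1]=[CH:2][CH2:4]1`. On the left, the carbon to look at is C8. It has four single bonds: one to each of its ring neighbours, C4 and C5, one to the hydrogen H8, and one to a dimethoxymethyl group, a side carbon bearing two methoxy groups and a hydrogen of its own. C4 and C5 each carry one hydrogen and no other group, and the same goes for C1 and C2. The ring has five carbons and two double bonds, C5-C1 and C2-C4, joined by the single bond C1-C2. No atom carries a formal charge, and no oxygen is bonded directly to the ring. As drawn, from left to right, this step is a [1,5]-sigmatropic hydrogen shift. Only one atom changes its place on the ring: H8 starts on C8 and ends on C4, the neighbouring carbon. H8-C8 breaks and H8-C4 forms. The five-carbon skeleton stays whole, and C8 and C4 remain bonded to each other. The double bonds of the ring shift in the same step. C5-C1 drops to a single bond, and so does C2-C4. C8-C5 rises to a double bond, and so does C1-C2. The dimethoxymethyl group has no bond on the list of changes and stays on C8. New in the product is a methylene carbon at C4, which bears the former H8 beside its original hydrogen, and a C8 that bears the dimethoxymethyl group and no hydrogen. Barriers from the reactant at its lowest located minimum, in electronic energy, in the gas phase, on geometries optimised at B3LYP-D3(BJ)/def2-SVP. This step's barrier reads 24.5 kcal/mol at B3LYP-D3(BJ)/def2-SVP and 26.1 kcal/mol at B3LYP-D3(BJ)/def2-TZVP, a move by +1.6 kcal/mol. Of its class 502 steps are computed alike: for them that move has a median of +1.4 kcal/mol, and eight of ten lie between +0.7 kcal/mol and +1.9 kcal/mol: this step lies inside that span. In eight of ten or more of these steps the class's median, added to the barrier at B3LYP-D3(BJ)/def2-SVP, gave the barrier at B3LYP-D3(BJ)/def2-TZVP to within 0.7 kcal/mol: on a next step of the class computed alike allow for that much. This step's own sum, 25.9 kcal/mol, misses its barrier at B3LYP-D3(BJ)/def2-TZVP by 0.2 kcal/mol: within the allowance.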